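`FC(F)[C:5](=[CH2:2])[N-:6][N+:4]#[C:7]c1ccccc1>>FC(F)[C:5]1=[N:6][N:4]=[C:7](c2ccccc2)[CH2:2]1`

`Br[C:5](=[CH2:2])[N-:6][N+:4]#[C:7]c1ccccc1>>Br[C:5]1=[N:6][N:4]=[C:7](c2ccccc2)[CH2:2]1`

As drawn, from left to right, either reaction is a 1,5-electrocyclisation of an N-vinyl nitrile imine.

The single change between the two structures lies on C5: the difluoromethyl member carries a difluoromethyl group there, the bromo member a bromine atom. Each reactant is an open chain. A methylene carbon, C2, is double-bonded to C5; C5 is bonded to N6, which bears a formal negative charge; N6 is bonded to N4, which bears a formal positive charge; N4 is triply bonded to C7, and C7 carries a phenyl group. In both reactions C7-C2 forms and closes the ring, and no bond breaks as drawn. C5-C2 drops to a single bond, N6-C5 rises to a double bond, and C7-N4, triple in the reactant, is drawn double in the product. C5 gains no new neighbour and loses none; it stands directly next to C2, one end of the new bond. Each product is a neutral five-membered ring of C5, N6, N4, C7 and C2, with the two nitrogens adjacent and the methylene carbon between C5 and C7. The phenyl group stays on C7, the varied group on C5.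

At 1.0 kcal/mol or less a gap counts as too close to call; both media use one set of geometries, optimised in the gas phase; all barriers here are electronic energies from one level, B3LYP-D3(BJ)/def2-SVP; for either member a barrier is the height above the reactant at its lowest located minimum. The difluoromethyl member's barrier stands at 18.2 kcal/mol and the bromo member's at 20.5 kcal/mol in the gas phase; the difluoromethyl member's is the lower by 2.3 kcal/mol. In a conductor-like polarizable continuum model of acetonitrile, the difluoromethyl member has a barrier of 17.7 kcal/mol and the bromo member one of 19.2 kcal/mol: the two lie 1.5 kcal/mol apart, and the difluoromethyl member has the lower barrier. Going from the gas phase to the conductor-like model of acetonitrile, the barrier of the difluoromethyl member moves by -0.5 kcal/mol, that of the bromo member by -1.3 kcal/mol; with its sign, as the bromo member's barrier less the difluoromethyl member's, the gap reads +2.3 kcal/mol and then +1.5 kcal/mol: a move of 0.8 kcal/mol. Taking the counted pairs of the class together, 86 pairs of 59 reactions, the sizes of the moves have these medians: 0.5 kcal/mol for a barrier, 0.4 kcal/mol for a gap; for eight of ten gaps the move is 0.7 kcal/mol or less; among the 41 pairs with a called gap in the gas phase the order is the same in the conductor-like model of acetonitrile for 29, the other way round for none and too close to call for 12; this pair is one of those counted. If a further pair of this class is in question, the gap in the gas phase carries over to the conductor-like model of acetonitrile as it is, within 0.7 kcal/mol in eight cases of ten; against a gap's 0.4 kcal/mol, a barrier's own median move is 0.5 kcal/mol: more, but not twice as much; none of these numbers says how accurate the continuum model is. This pair's own move of the gap, 0.8 kcal/mol, lies beyond the 0.7 kcal/mol that covers eight cases of ten; and the order stands: the lower barrier is the difluoromethyl member's in the gas phase and in the conductor-like model of acetonitrile.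

How often such an estimate holds was counted on some computed cases of the class; for further cases it may hold less often.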